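How high is the barrier in `CC/[C:1]([CH3:6])=[CH:9]/[CH:3]=[O:4]>>CC[C:1](=[CH2:6])/[CH:9]=[CH:3]\[OH:4]`, and what does its transition state look like?

The forecaster thought that a strong and unactivated carbon-hydrogen bond of a methyl group would have to break here with no catalyst at hand, but it was mistaken about that bond, which is allylic and therefore activated. Before we follow that thought any further, read the drawing with me, one atom at a time. C1 carries an ethyl group and the methyl group C6, and a double bond joins it to C9. A single bond joins C9 to C3, and C3 is the carbon of the carbonyl group, with O4 as its oxygen. H6 is one of the hydrogens on C6. In the drawn product the former H6 is bonded to O4 instead. So H6-C6 breaks and H6-O4 forms. Along the chain, C6-C1 rises to a double bond and C9-C3 rises to a double bond, while C1-C9 drops to a single bond and C3-O4 drops to a single bond.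

The step drawn here, read from left to right, is a [1,5] sigmatropic shift of hydrogen from a methyl group, cis to the carbonyl group, to the oxygen of an enone or enal, giving a dienol.

Now back to the forecaster. The forecaster reasoned that a carbonyl oxygen would be a weakly basic place to deliver a hydrogen. It pictured the hydrogen crossing at a bent angle, and it judged that the methyl group would offer no stabilizing substituents. The forecaster concluded that these features would put the barrier above those of polar, catalysed processes. The forecaster argued that the dienol should be less stable than the aldehyde, since a carbon-oxygen double bond would be traded for a carbon-carbon double bond. The forecaster inferred that the transition state should therefore resemble the product. It expected the carbon-hydrogen bond to be stretched and the new oxygen-hydrogen bond to be short already. The hydrogen should stand somewhat closer to oxygen than to carbon, and the forecaster judged that position late.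

Let us take the calculation in the same order as the atoms, beginning at the carbon that the hydrogen leaves. The reactant has H6-C6 measuring 1.10 Å at the reactant end of the path. The optimised saddle point has H6-C6 measuring 1.40 Å at the transition state. The forecast of 1.42 Å for H6-C6 was 0.02 Å too long, which counts as a hit. Now look across to the oxygen, where the saddle point shows H6-O4 measuring 1.25 Å. The forecast of 1.24 Å for H6-O4 was 0.01 Å too short, which counts as a hit. For comparison, the finished bond appears with H6-O4 measuring 0.97 Å at the product end of the path.

Lengths tell only part of the story, so we need a second measure: bond orders are Wiberg bond orders in the IAO basis and charges are IAO charges, at B3LYP-D3(BJ)/def2-SVP. The two bonds to the moving hydrogen come out with a bond order of 0.43 for H6-C6 at the transition state and a bond order of 0.42 for H6-O4. The chain carries a bond order of 1.36 for C1-C9 and a bond order of 1.43 for C3-O4. The other pair in the chain carries a bond order of 1.38 for C6-C1 and a bond order of 1.41 for C9-C3.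

The charges are worth a look as well, atom by atom. The moving hydrogen has 0.16 e on H6 at the reactant end of the path and then 0.27 e on H6 at the transition state. The carbon it leaves has -0.40 e on C6 at the reactant end of the path and then -0.46 e on C6 at the transition state. The oxygen has -0.41 e on O4 at the reactant end of the path and then -0.42 e on O4 at the transition state.

How far along is the step at the saddle point? H6-C6 has made 55% of its change in bond order, and H6-O4 has made 51% of its change in bond order. The two forming and breaking bonds have made 53% of their change in bond order on average. The blind forecast that the transition state would be late does not hold: this is a central transition state. At the transition state, H6-C6 and H6-O4 are about equally far along, and along the path the bonds change in one stage.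

That leaves the height you asked about at the start. Unless something else is named, an energy here is an electronic energy with zero-point energy at ωB97M-V/def2-TZVP on geometries from B3LYP-D3(BJ)/def2-SVP in the gas phase and a barrier is counted from the minimum at the reactant end of the path. The two ends of the path come first, and here the calculation has a 9.9 kcal/mol reaction energy in electronic energy with zero-point energy between the minima at the two ends of the path at ωB97M-V/def2-TZVP//B3LYP-D3(BJ)/def2-SVP in the gas phase. The climb itself is worth seeing at five levels side by side. On the geometries optimised at B3LYP-D3(BJ)/def2-SVP, the saddle point's and those of the minima on both sides, the barrier in electronic energy with zero-point energy above the minimum at the reactant end of the path in the gas phase comes to 25.1 kcal/mol at B3LYP-D3(BJ)/def2-SVP, 27.1 kcal/mol at M06-2X/def2-TZVP, 23.4 kcal/mol at PBE0-D3(BJ)/def2-SVP, 23.8 kcal/mol at PBE0-D3(BJ)/def2-TZVP and 27.6 kcal/mol at ωB97M-V/def2-TZVP. The blind forecast of 39.0 kcal/mol for the barrier in electronic energy with zero-point energy above the minimum at the reactant end of the path at ωB97M-V/def2-TZVP//B3LYP-D3(BJ)/def2-SVP in the gas phase was 11.4 kcal/mol too high.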